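The bonds to be made and broken are named by the atom labels of the reaction as drawn: `CC(=O)OC[C:8](=[O:4])[CH:6]=[C:9]=[O:2].C1C[C:5](=[O:10])C1>>CC(=O)OC[C:8]1=[CH:6][C:9](=[O:2])[O:10][C:5]2(CCC2)[O:4]1`. As drawn, from left to right, this step is a [4+2] cycloaddition of an alpha-oxoketene with a carbonyl compound to a 1,3-dioxin-4-one. Two bonds form, O4-C5 and C9-O10. O4-C8, C6-C9 and C5-O10 each drop to a single bond, and C8-C6 rises to a double bond. As drawn, no bond breaks and no atom leaves either molecule.

The alpha-oxoketene carries a chain of four atoms: O4 is double-bonded to C8, C8 is single-bonded to C6, and C6 is double-bonded to C9. C8 is a ketone carbon; beyond O4 and C6 it bears a methylene group, and this methylene carbon carries an acetate ester through its oxygen. C6 bears one hydrogen. C9, the carbonyl carbon of the ketene unit, has just two neighbours, C6 and O2, each through a double bond. The partner is cyclobutanone. Its carbonyl carbon, C5, is double-bonded to O10 and is held in the four-membered ring by two methylene groups. O4, at one end of the chain, meets C5; C9, at the other end of the carbon-oxygen framework, meets O10.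

New in the product is a six-membered ring of O4, C5, O10, C9, C6 and C8. C5 now bears two ring oxygens and is the spiro atom shared with the four-membered ring. C9 bears O2 and O10 as the carbonyl carbon of a lactone, and C8 bears O4 and the acetoxymethyl group at the ring's one carbon-carbon double bond.

Counted from the complex of the two partners: electronic energies, gas phase, geometries from B3LYP-D3(BJ)/def2-SVP throughout. A complex of the two molecules lies 9.3 kcal/mol below them at B3LYP-D3(BJ)/def2-SVP, and the saddle point 2.9 kcal/mol below them: counted from the separated molecules the barrier would be negative, so the barriers here count from the complex. The depth of the complex is no sharp number here: in a double-zeta basis close partners borrow each other's basis functions, and that lowers both the complex and the transition state by a few kcal/mol against the separated molecules. Between B3LYP-D3(BJ)/def2-SVP and ωB97M-V/def2-TZVP this step's barrier moves by +2.4 kcal/mol: from 6.4 kcal/mol to 8.8 kcal/mol. The class's own record, 248 steps computed alike: a median move of +3.2 kcal/mol, eight of ten from +2.1 kcal/mol to +3.8 kcal/mol: this step lies inside that span. A next step of this class computed alike: its barrier at B3LYP-D3(BJ)/def2-SVP plus the class's median, give or take 1.1 kcal/mol, is what to expect at ωB97M-V/def2-TZVP: it held in eight of ten or more of these steps. For this step too the sum came within the allowance: 9.6 kcal/mol, 0.8 kcal/mol from its barrier at ωB97M-V/def2-TZVP; taken as it is, the barrier at B3LYP-D3(BJ)/def2-SVP misses that at ωB97M-V/def2-TZVP by 2.4 kcal/mol; this step is itself among the 248 steps counted.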